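Bonds to make and break in `COC(=O)c1c[n:6][c:2]([N:9]=[N+:4]=[N-:1])s1>>COC(=O)c1c[n:6]2[c:2](s1)[n:9][n:4][n:1]2`: N6-N1 forms, and nothing breaks as drawn.

As drawn, from left to right, this step is an azide-tetrazole ring closure.

The left side is one molecule, a five-membered thiazole ring carrying an azide chain and a methyl ester group. The chain stands on C2 through N9. In the chain, N4 in the middle bears the formal plus charge, and N1 at the free end bears the formal minus charge. N6 is the ring nitrogen next to C2, and the ester group stands on the other carbon bonded to the ring sulfur. The right side is also one molecule, an isomer of the left with the same atoms: a fused bicycle of two five-membered rings, one of them the thiazole-derived ring and the other a tetrazole. The tetrazole ring holds four nitrogens and one carbon. The new ring runs through N6, C2, N9, N4 and N1, and N6-C2 is the bond that the two rings share. The product has no formal charges in its drawing. Written with localised bonds, C2-N9 rises to a double bond, and N6-C2 and N9-N4 each drop to a single bond.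

In this class one molecule becomes another; everything here is at B3LYP-D3(BJ)/def2-SVP in the gas phase, the geometries and harmonic frequencies too; each reaction energy is the difference between the reactant and the product, each at its lowest located minimum: what the product side has, less what the reactant side has. In electronic energy the reaction energy is 7.6 kcal/mol, with zero-point energy 8.5 kcal/mol: this step's correction comes to +0.9 kcal/mol. Zero-point energy is what vibrations hold even at absolute zero; the number of molecules stays the same, so no free motion is traded for vibration: the correction comes from vibrations that have grown stiffer or softer. Class aside, over 14,077 computed steps in which one molecule becomes another, none larger than 26 non-hydrogen atoms, 0.0 kcal/mol is the median correction, and from -0.9 kcal/mol to +1.8 kcal/mol lie four in five; for a step whose class is not counted, that gives: the electronic reaction energy as it stands, margin 1.8 kcal/mol. The 401 steps counted for this class have their median correction at +1.0 kcal/mol, and four in five of the corrections lie between +0.9 kcal/mol and +1.7 kcal/mol; this step's own correction lies at the lower end of that range. To estimate the reaction energy with zero-point energy of a further step of this class, add 1.0 kcal/mol to its electronic reaction energy and allow 0.7 kcal/mol (how far that range reaches from its median); the margins told here describe the correction's spread, not the reaction energy's accuracy. Here the rule by the count of molecules leaves 7.6 kcal/mol as it stands, and the calculation gives 8.5 kcal/mol: a gap of 0.9 kcal/mol, inside that rule's margin of 1.8 kcal/mol. Worked with the class's median, 7.6 kcal/mol plus 1.0 kcal/mol comes to 8.6 kcal/mol, 0.1 kcal/mol from the computed 8.5 kcal/mol, inside the class's margin of 0.7 kcal/mol; of the two the class's rule lands nearer.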